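Let us put the step on the board: `C/[CH:8]=[CH:2]/[N-:5][N+:3]#[C:9]c1ccc(F)cc1>>C[C@@H:8]1[CH:2]=[N:5][N:3]=[C:9]1c1ccc(F)cc1`. We start with what hangs on the reacting atoms. C8, at one end of the chain, carries a methyl group and a hydrogen, and its neighbour C2 carries a single hydrogen. C9, at the other end, carries a fluorophenyl ring with the fluorine para to C9. Between these ends sit N5 with a formal negative charge and N3 with a formal positive charge. One bond is drawn as new: C9-C8 forms, and it closes a ring. The product is drawn with a five-membered ring that holds two adjacent nitrogens. N5-C2 rises to a double bond, N3-C9 drops from a triple to a double bond and C2-C8 drops to a single bond in the same step.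

As drawn, from left to right, this step is a 1,5-electrocyclisation of an N-vinyl nitrile imine.

How high is the saddle point between these two structures? And when we say "the barrier", which number do we mean? Let us walk through the kinds of energy in turn and see what each one gives.

For what follows, energies are given in electronic energy at ωB97M-V/def2-TZVP//B3LYP-D3(BJ)/def2-SVP in the gas phase and a barrier is counted from the reactant at its lowest located minimum, unless something else is named. On that footing the calculation finds an 11.9 kcal/mol barrier at ωB97M-V/def2-TZVP//B3LYP-D3(BJ)/def2-SVP in the gas phase, in electronic energy, above the reactant at its lowest located minimum.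

Zero-point energy is the vibrational energy that a molecule retains even in its lowest vibrational state. With that term included, we have an 11.4 kcal/mol barrier at ωB97M-V/def2-TZVP//B3LYP-D3(BJ)/def2-SVP in the gas phase, in electronic energy with zero-point energy, above the reactant at its lowest located minimum. At B3LYP-D3(BJ)/def2-SVP in the gas phase, electronic energy with zero-point energy in place of electronic energy moves the barrier, counted from the reactant at its lowest located minimum, by 0.5 kcal/mol: the two values count as about the same.

Next in line is enthalpy, where we find a 10.6 kcal/mol barrier at ωB97M-V/def2-TZVP//B3LYP-D3(BJ)/def2-SVP in the gas phase, in enthalpy, above the reactant at its lowest located minimum. At B3LYP-D3(BJ)/def2-SVP in the gas phase, enthalpy in place of electronic energy lowers the barrier, counted from the reactant at its lowest located minimum, by 1.3 kcal/mol.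

Now free energy, with all modes harmonic, where the step carries a 12.9 kcal/mol barrier at ωB97M-V/def2-TZVP//B3LYP-D3(BJ)/def2-SVP in the gas phase, in free energy (harmonic, 1 atm), above the reactant at its lowest located minimum. We turn to the treatment of the low modes, and the saddle point now lies at a 12.3 kcal/mol barrier at ωB97M-V/def2-TZVP//B3LYP-D3(BJ)/def2-SVP in the gas phase, in free energy (low modes after Grimme, 1 atm), above the reactant at its lowest located minimum.

Then we switch the standard state, with the modes harmonic again, and the step shows a 12.9 kcal/mol barrier at ωB97M-V/def2-TZVP//B3LYP-D3(BJ)/def2-SVP in the gas phase, in free energy (harmonic, 1 M), above the reactant at its lowest located minimum. With the low modes treated after Grimme once more, that standard state brings us to a 12.3 kcal/mol barrier at ωB97M-V/def2-TZVP//B3LYP-D3(BJ)/def2-SVP in the gas phase, in free energy (low modes after Grimme, 1 M), above the reactant at its lowest located minimum. At B3LYP-D3(BJ)/def2-SVP in the gas phase, free energy (low modes after Grimme, 1 M) in place of electronic energy moves the barrier, counted from the reactant at its lowest located minimum, by 0.4 kcal/mol: the two values count as about the same.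

Where does the step lead?

The ring closure has a reaction energy of -49.9 kcal/mol at ωB97M-V/def2-TZVP//B3LYP-D3(BJ)/def2-SVP in the gas phase, in electronic energy, between the minima at the two ends of the path.

It also has a reaction energy of -37.0 kcal/mol at B3LYP-D3(BJ)/def2-SVP in the gas phase, in electronic energy, between the minima at the two ends of the path.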